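On seeing `C=[CH:4][N:8](ON)[CH2:6][NH:3]C` beside `C=[CH:4][NH:3]C` and `NO[N:8]=[CH2:6]`, the forecaster thought of a closed loop of four atoms, C4, N8, C6 and N3, around which all the bonding is reshuffled. The drawn structures show what has to happen. The vinyl carbon C4 is attached to N8 in the reactant and to N3 in the enamine product. N3-C4 forms, C4-N8 breaks and N3-C6 breaks. C6-N8 rises to a double bond in the second fragment, which keeps the aminoxy group on N8. The reacting atoms form a ring of four atoms at the transition state.

The forecaster reasoned that a carbon migrating in such a tight loop has no good orbital pathway, so that the step should be costly. It reasoned further that the lone pair on N3 could push into C4 while the developing imine at N8 would pull electron density away. That push and pull was expected to soften the cost. The oxygen-bound group on N8 was thought to encourage the release of C4, and the methyl group on N3 was thought to assist the attack. Weighing these helps against the breaking of two sigma bonds inside a small ring, the forecaster concluded that the barrier should remain high for a thermal gas-phase step. On geometry, the forecaster argued that the making and breaking should go hand in hand, so that both partial bonds to C4 should be stretched to like lengths. The departing bond was expected to be slightly the shorter of the two, because C4 would still be pulled toward N8. With the two ends of the path thought to be close in energy, the forecaster concluded that the saddle point should be central.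

The geometry comes before any energy. In the optimised reactant minimum the bond to be given up appears as C4-N8 at 1.39 Å at the reactant end of the path, and the saddle point has C4-N8 at 1.90 Å at the transition state. The forecast of 1.95 Å for C4-N8 was 0.05 Å too long, which counts as a hit. The new bond to the amine nitrogen is found as N3-C4 at 1.68 Å, on its way to N3-C4 at 1.38 Å at the product end of the path. For this distance, the blind forecast of 2.05 Å for N3-C4 at the transition state was 0.37 Å too long. The guess that the departing bond would be the shorter of the two partial bonds to C4 did not hold. The remaining bond of the ring that has to go starts as N3-C6 at 1.43 Å at the reactant end of the path and stands as N3-C6 at 1.50 Å at the transition state. The vibration that carries the system over the saddle point has a single imaginary frequency of 512i cm-1; of the stretching of the three forming and breaking bonds in the imaginary mode, C4-N8 makes up 55%, and of the stretching of the three forming and breaking bonds in the imaginary mode, N3-C6 makes up 3%.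

How far has each bond come at that point? Here charges are IAO charges and bond orders are Wiberg bond orders in the IAO basis, at B3LYP-D3(BJ)/def2-SVP. By this count N3-C4 has made 59% of its change in bond order at the transition state and C4-N8 has made 54% of its change in bond order. In contrast, N3-C6 has made 15% of its change in bond order. Along the whole path, along the path N3-C4 and C4-N8 change together, and along the path C4-N8 changes before N3-C6. The charges give a second view of the same point: the attacking nitrogen goes from N3 with a charge of -0.39 e at the reactant end of the path to N3 with a charge of -0.15 e at the transition state. The nitrogen that lets C4 go passes from N8 with a charge of -0.08 e at the reactant end of the path to N8 with a charge of -0.29 e at the transition state. Averaged over the ring, on average the three forming and breaking bonds stand at 43% of their change in bond order. Regarding the place of the saddle point on the path, the blind forecast that the transition state would be central holds: the saddle point is central.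

The cost remains. For what comes now, energies are given in electronic energy at ωB97M-V/def2-TZVP//B3LYP-D3(BJ)/def2-SVP in the gas phase, unless something else is named, and a barrier is counted from the minimum at the reactant end of the path. The two ends of the path are separated by a 3.2 kcal/mol reaction energy in electronic energy between the minima at the two ends of the path at ωB97M-V/def2-TZVP//B3LYP-D3(BJ)/def2-SVP in the gas phase. The geometry level itself yields a barrier of 67.3 kcal/mol in electronic energy above the minimum at the reactant end of the path at B3LYP-D3(BJ)/def2-SVP in the gas phase. A single-point evaluation on the same structures leads to a barrier of 66.2 kcal/mol in electronic energy above the minimum at the reactant end of the path at M06-2X/def2-TZVP//B3LYP-D3(BJ)/def2-SVP in the gas phase. The reference evaluation comes out as a barrier of 65.0 kcal/mol in electronic energy above the minimum at the reactant end of the path at ωB97M-V/def2-TZVP//B3LYP-D3(BJ)/def2-SVP in the gas phase. The blind forecast of 40.0 kcal/mol for the barrier in electronic energy above the minimum at the reactant end of the path at ωB97M-V/def2-TZVP//B3LYP-D3(BJ)/def2-SVP in the gas phase was 25.0 kcal/mol too low.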